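`CC(C)OC[C:5]1([F:3])[N:4]=[N:2]1>>CC(C)OC[C:5][F:3].[N:4]#[N:2]`

`N#CC[C:5]1([F:3])[N:4]=[N:2]1>>N#CC[C:5][F:3].[N:4]#[N:2]`

The pair shown is made of two reactions of a single class: from left to right as drawn, a loss of dinitrogen from a diazirine to a carbene each time.

The isopropoxy member and the cyano member share one core on the left-hand side: a three-membered diazirine ring with a fluorine atom and a side chain on its single carbon. In both members the ring carbon is C5, the fluorine is F3, and the ring nitrogens are N4 and N2. The left-hand side of each reaction is one molecule; the right-hand side is two, a carbene and dinitrogen. On the right-hand side, C5-N4 and C5-N2 are gone, and N4-N2 rises to a triple bond. The changed group is an isopropoxy group in the isopropoxy member and a cyano group in the cyano member. On both sides of each reaction, it is attached to a methylene carbon bonded to C5. It therefore stands one atom away from C5, on none of the atoms whose bonds change and next to C5 on neither side.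

Neither the kind of energy nor the level changes: each number is an electronic reaction energy at B3LYP-D3(BJ)/def2-SVP; for both members the reaction energy is taken between the separate, relaxed molecules of the two sides, right-hand side less left-hand side; the four numbers rest on the structures optimised in the gas phase; a difference of 1.0 kcal/mol or less is too close to call; above that, the lower reaction energy is the more negative or less positive one.

For the reaction energy in the gas phase the calculation returns 13.7 kcal/mol for the isopropoxy member and 12.1 kcal/mol for the cyano member: the cyano member is lower in reaction energy by 1.6 kcal/mol.

Taken in a conductor-like polarizable continuum model of acetonitrile, the reaction energy is 12.0 kcal/mol in the isopropoxy member's case and 10.6 kcal/mol in the cyano member's; the cyano member's reaction energy is the lower of the two, by 1.4 kcal/mol.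

Run the cyano member's reaction forwards and the isopropoxy member's backwards, on paper: the energy of that exchange is the cyano member's reaction energy less the isopropoxy member's.

Between the gas phase and the conductor-like model of acetonitrile the shifts in reaction energy are -1.7 kcal/mol for the isopropoxy member, -1.5 kcal/mol for the cyano member; the difference reads -1.6 kcal/mol in the gas phase and -1.4 kcal/mol in the conductor-like model of acetonitrile and so changes by 0.2 kcal/mol.

The count for this class covers 75 pairs built from 57 reactions: this change of medium shifts a reaction energy by 1.6 kcal/mol and the difference within a pair by 0.3 kcal/mol, median sizes; in eight pairs out of ten the difference changes by at most 0.5 kcal/mol; ranking is possible in the gas phase for 55 pairs: in the conductor-like model of acetonitrile the ranking comes out the same in 53, opposite in none, too close to call in 2; this pair was itself counted.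

For a pair of the class that was not counted, the difference in the gas phase is kept as the estimate in the conductor-like model of acetonitrile, with 0.5 kcal/mol either way covering eight cases out of ten; of the 55 ranked pairs the ranking survives in 53; one reaction energy alone shifts by 1.6 kcal/mol in the median, at least double the 0.3 kcal/mol of a difference; agreement between the two settings is counted; the accuracy of the continuum model is a separate matter.

In this pair the difference changes by 0.2 kcal/mol, within the rule's 0.5 kcal/mol; and the cyano member keeps the lower reaction energy from the gas phase to the conductor-like model of acetonitrile.

How often such an estimate holds was counted on some computed cases of the class; for further cases it may hold less often.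

B3LYP-D3(BJ)/def2-SVP puts the gas-phase reaction energies too high: on the same geometries ωB97M-V/def2-TZVP gives +7.2 kcal/mol for the isopropoxy member and +5.9 kcal/mol for the cyano member.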